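Put yourself where the forecaster stood. It could see the structures, the bonds that change, the level and the medium, and it could see no number of the calculation. You have the same drawing in front of you: `FC(F)(F)CO[C@@]([C@]1(C[C@H]([C@H](O)C(c2nnn(c2)-c2cccnc2)=C1)O)O)([O-:2])[NH+:8]1CCCC1.c1cc[nH:3][c:4](c1)=[O:9]>>O[C@]1(C=C([C@@H](O)[C@H](O)C1)c1nnn(-c2cccnc2)c1)[C@@]([N:8]1CCCC1)([OH:2])OCC(F)(F)F.[c:4]1([OH:9])cccc[n:3]1`. What can you read off it? On the left, in the substrate, one carbon bears O2 with a negative charge, N8 with a positive charge and the trifluoroethoxy group. N8 is the nitrogen of a five-membered ring and carries H8. The pyridone is a six-membered ring, with N3 carrying H3 and with C4 bearing O9. On the right, O2 carries the former H3 and O9 carries the former H8. Which bonds change? O2-H3 and H8-O9 form, while N8-H8 and N3-H3 break. As drawn, the step is a proton relay by way of 2-pyridone that turns a zwitterionic tetrahedral adduct into the neutral one.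

How high should the barrier be? The forecaster reasoned that an alkoxide and an ammonium on one carbon would be very unfavourable in the gas phase. It judged that O2 would be by far the strongest base present and that the ammonium would be a strong acid. Two short contacts should hold the partners in place, so little heavy-atom reorganisation should be needed. The forecaster concluded that the barrier would arise mainly from the need to coordinate the two proton motions.

And the transition state, what should it look like? The forecaster expected an uneven transfer of the two protons. O2 should pull H3 off N3 first, and O2-H3 should be nearly formed at the transition state. That should give the pyridone partner pyridonate character, and O9 should then grow more basic and draw H8 away from N8. H8 should be shared but closer to N8, and H8-O9 should be the longer of the two forming bonds.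

Now open the calculation. The source of both geometries and energies is a neural network potential, OrbMol v2. Values are gas-phase electronic energy, counted from the minimum on the reactant side; at the start of the path the molecules lie together as a single complex. The step as a whole comes with a reaction energy of -0.7 kcal/mol from one end of the path to the other, the products staying together as one complex. How high is the climb? The calculation gives a 6.4 kcal/mol barrier. The blind forecast of 2.5 kcal/mol for the barrier turned out 3.9 kcal/mol too low. Just one starting arrangement and conformer of the partners was followed.

Next, look at the two protons one at a time. GFN2-xTB provided the Wiberg bond orders. What of H3, bonded to N3 in the reactant and to O2 in the product? Around this proton you find a bond order of 0.34 for N3-H3 at the saddle point and a bond order of 0.53 for O2-H3. The optimised structures give N3-H3 measuring 1.05 Å at the path's reactant end and N3-H3 at 1.37 Å in the transition structure. On the oxygen side you read O2-H3 at 1.00 Å at the end of the path and O2-H3 at 1.13 Å at the saddle point. The guess of 1.15 Å for O2-H3 came out 0.02 Å too long.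

Then comes H8, bonded to N8 in the reactant and to O9 in the product. Around this proton you find a bond order of 0.58 for N8-H8 at the saddle point and a bond order of 0.29 for H8-O9. On the ring side of O9, the computation gives a bond order of 1.34 for O9-C4. For the nitrogen side, the structures give N8-H8 measuring 1.05 Å at the reactant end of the path and N8-H8 at 1.16 Å in the transition state. Put the two breaking bonds side by side: N3-H3 in the transition structure, 1.37 Å, is longer than N8-H8, 1.16 Å. On the oxygen side you read H8-O9 at 1.00 Å at the end of the path and H8-O9 at 1.37 Å at the saddle point. The guess of 1.35 Å for H8-O9 lay 0.02 Å too short. The potential imitates ωB97M-V in def2-TZVPD. To agree with DFT on similar steps, the energy of the saddle point was lowered by three tenths of a kcal/mol. Zero-point energy is missing from the electronic energies, while a hydrogen moves in this step.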